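The reactant `C=[C:3]=[C:4](O)[CH:7]=[O:2]` carries all of its reacting atoms in one short chain. C3 is the central carbon of an allene, joined on one side to a terminal methylene group and on the other to C4. C4 bears a hydroxyl group and the aldehyde carbon C7, whose oxygen is O2. The product `C=[C:3]1[O:2][CH:7]=[C:4]1O` is a ring of four atoms, made up of C3, O2, C7 and C4. The methylene group remains as a double bond outside the ring, and the hydroxyl group remains on C4.

As drawn, no bond breaks. C3-O2 forms and closes the ring. C4-C3 drops to a single bond, C4-C7 rises to a double bond, and C7-O2 drops to a single bond. The reacting atoms at the transition state make up the same ring of four atoms.

From the structures alone, the forecaster reasoned that the conjugated open chain would be comfortable and that the small ring with its two double bonds would be costly. It reasoned that the hydroxyl group could not make up for this, so that the closure should run uphill. The forecaster inferred that the transition state should look like the closed ring, and it therefore expected a late one. The forecaster argued that the carbonyl group would have to give up its conjugation while O2 reaches C3, so that the barrier should be high. The forecaster pictured a single motion with no intermediate, and it expected no second phase.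

Two conventions are needed to follow the path: what follows is electronic energy at B3LYP-D3(BJ)/def2-SVP in the gas phase wherever nothing else is named, with each barrier counted from the minimum at the reactant end of the path, and charges are IAO charges and bond orders are Wiberg bond orders in the IAO basis.

The quantity to watch is the contact between the aldehyde oxygen and the central allene carbon. At the top of the profile, at 42% of the stretch of the path in which the bonds change the electronic energy at B3LYP-D3(BJ)/def2-SVP in the gas phase is 41.4 kcal/mol above the minimum at the reactant end of the path, with C3-O2 at 1.94 Å (bond order 0.51). For the climb of the path itself the calculation gives a barrier of 41.4 kcal/mol in electronic energy above the minimum at the reactant end of the path at B3LYP-D3(BJ)/def2-SVP in the gas phase. Beside it the calculation gives a barrier of 41.1 kcal/mol in electronic energy above the minimum at the reactant end of the path at ωB97M-V/def2-TZVP//B3LYP-D3(BJ)/def2-SVP in the gas phase. On the height, the blind forecast of 38.0 kcal/mol for the barrier in electronic energy above the minimum at the reactant end of the path at B3LYP-D3(BJ)/def2-SVP in the gas phase came out 3.4 kcal/mol too low.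

Where does this point stand among the bond changes? On that question, the blind forecast that the transition state would be late does not hold: judged by how far the bond changes have come, the transition state is central.

What remains is the closed end of the path, where the same contact can be inspected again. The calculation shows that at 95% of the stretch of the path in which the bonds change the electronic energy at B3LYP-D3(BJ)/def2-SVP in the gas phase is 20.0 kcal/mol above the minimum at the reactant end of the path, with C3-O2 at 1.51 Å (bond order 0.91). As for the form of the profile between the two ends, the blind forecast that the path would run in one stage holds: the path runs in one stage.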